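`CCC(=O)[C:6]1=[CH:9][C@:1](C)([C:2](C)=O)[CH:7]=[CH:3]1`

What happens to the acetyl group on this cyclopentadiene ring when it moves, and how high is the climb?

Let us begin with what the drawing offers. The ring has five atoms. In the reactant, C1 carries a methyl group and the acetyl group, whose carbonyl carbon is C2. The ring neighbours of C1 are C7 and C9. C7 bears a hydrogen and is double-bonded to C3, while C9 is double-bonded to C6, which carries the propanoyl group. The reaction as drawn is `CCC(=O)[C:6]1=[CH:9][C@:1](C)([C:2](C)=O)[CH:7]=[CH:3]1>>CCC(=O)[C:6]1=[CH:3][C@@H:7]([C:2](C)=O)[C:1](C)=[CH:9]1`.

The step drawn here, read from left to right, is a [1,5]-sigmatropic shift of an acyl group around a cyclopentadiene ring.

Reading the two sides against each other, C2-C7 forms and C2-C1 breaks. C1-C9 rises to a double bond, and so does C3-C6. C7-C3 drops to a single bond, and so does C6-C9.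

What would one predict from these structures alone? The forecaster pictured a bridged arrangement with C2 partly bonded to C1 and C7 at once. It expected C2-C1 to lengthen as C2-C7 shortened, since C2 would have to be shared between the two carbons. The forecaster judged that the product should lie somewhat below the reactant, and it concluded that the transition state should stand roughly midway along the path. The forecaster assumed that a thermal shift with no charge and no catalyst would distort the ring and the acetyl group, and it judged the barrier from that cost. It also expected a single stage through one transition state, with no intermediate along the way.

Now let us walk along the path. For the energies, energies are given in electronic energy at B3LYP-D3(BJ)/def2-SVP in the gas phase and a barrier is counted from the minimum at the reactant end of the path, unless something else is named. Bond orders are Wiberg bond orders in the IAO basis and charges are IAO charges.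

Look at C2 with its neighbours C1 and C7. In the calculation, the point at 3% of the stretch of the path in which the bonds change has an electronic energy at B3LYP-D3(BJ)/def2-SVP in the gas phase of 4.7 kcal/mol above the minimum at the reactant end of the path, with 2.31 Å for C2-C7 (bond order 0.05), 1.59 Å for C2-C1 (0.85).

Where does the transition state lie? The transition state lies at 47% of the stretch of the path in which the bonds change.

The bonds to look at there are C2-C7 and C2-C1. The point at 47% of the stretch of the path in which the bonds change has an electronic energy at B3LYP-D3(BJ)/def2-SVP in the gas phase of 21.0 kcal/mol above the minimum at the reactant end of the path, with 1.99 Å for C2-C7 (bond order 0.37), 2.00 Å for C2-C1 (0.37).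

At 47% of that stretch the path is not yet at its end: the energy there lies 25.7 kcal/mol above the minimum at the product end of the path. The step has a reaction energy of -4.7 kcal/mol in electronic energy between the minima at the two ends of the path at B3LYP-D3(BJ)/def2-SVP in the gas phase.

How high is the climb? The calculation gives a barrier that comes to 24.6 kcal/mol in electronic energy above the minimum at the reactant end of the path at ωB97M-V/def2-TZVP//B3LYP-D3(BJ)/def2-SVP in the gas phase. Beside it stands a barrier that comes to 21.0 kcal/mol in electronic energy above the minimum at the reactant end of the path at B3LYP-D3(BJ)/def2-SVP in the gas phase. The blind forecast of 32.0 kcal/mol for the barrier in electronic energy above the minimum at the reactant end of the path at B3LYP-D3(BJ)/def2-SVP in the gas phase was 11.0 kcal/mol too high.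

Do the two bonds change together or one after the other? C2-C1 is half changed at 42% of the stretch of the path in which the bonds change, and C2-C7 is half changed at 53% of that stretch. As to the sequence, the blind forecast that the two bonds would change together along the path has the numbers leaning against it: they put the breaking of C2-C1 ahead, though not by enough on every measure for a firm call.

On the place of the saddle point, the blind forecast that the transition state would be central holds: judged by how far the bond changes have come at the transition state, 49% on average (under 40% early, over 60% late), the transition state is central; the per cent of the stretch says where it lies on the way, which is another measure.

The blind forecast that the path would run in one stage holds: the path has a single stage.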